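`CC(C)(c1cccc(Cl)c1)[C:5]#[CH:7].C[S:3][OH:9]>>CC(C)(c1cccc(Cl)c1)[C:5](=[CH2:7])[S@@:3](C)=[O:9]`

`CC(=O)C(C)(C)[C:5]#[CH:7].C[S:3][OH:9]>>CC(=O)C(C)(C)[C:5](=[CH2:7])[S@@:3](C)=[O:9]`

The two reactions shown share their class: either one, taken from left to right as drawn, is a syn addition of a sulfenic acid to an alkyne over five centres, giving the vinyl sulfoxide.

The single change between the two structures is one group: the 3-chlorophenyl member carries a 3-chlorophenyl ring where the acetyl member carries an acetyl group. On the left-hand side of each reaction stand two molecules, an alkyne that differs between the members and the same sulfenic acid. In the alkyne, a triple bond joins C5 and C7; C7 carries one hydrogen, and C5 carries a quaternary carbon. In the sulfenic acid, S3 is bonded to a methyl group and to O9, and O9 carries H9. On the right-hand side of each reaction stands one molecule, the vinyl sulfoxide. For both members, the right-hand side has two bonds that the left-hand side does not have: C7-H9 and C5-S3. One bond is gone: O9-H9. C7-C5 is drawn as a double bond on the right-hand side, with C7 now a methylene end, and the bond between sulfur and oxygen is drawn as a double bond there too. On both sides of each reaction, the changed group is bonded to the quaternary carbon, which also bears two methyl groups and is bonded to C5. One carbon therefore separates the changed group from C5.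

Either member's reaction energy is a difference between the separate, relaxed molecules of the two sides: right-hand side less left-hand side; structures are not part of the comparison: reactants and products are those of B3LYP-D3(BJ)/def2-SVP, and so are the harmonic frequencies; the four reaction energies are computed at B3LYP-D3(BJ)/def2-SVP for the gas phase; lower means further towards the negative; at 1.0 kcal/mol or less apart, two reaction energies are too close to call; each free energy is that of ideal gases at 1 atm and 298.15 K; two molecules end as one in both reactions: translation and rotation are given up for vibration, a loss of entropy that the free energy counts and the electronic energy does not. The reaction energies in electronic energy are -27.6 kcal/mol (the 3-chlorophenyl member) and -29.0 kcal/mol (the acetyl member): the acetyl member is lower in reaction energy by 1.4 kcal/mol. In free energy the reaction energy of the 3-chlorophenyl member is -10.7 kcal/mol and that of the acetyl member -11.6 kcal/mol: too close to call, the difference being 0.9 kcal/mol. Run the acetyl member's reaction forwards and the 3-chlorophenyl member's backwards, on paper: the energy of that exchange is the acetyl member's reaction energy less the 3-chlorophenyl member's. From electronic energy to free energy, +16.9 kcal/mol is the shift of the 3-chlorophenyl member's reaction energy and +17.4 kcal/mol that of the acetyl member's; with its sign, the difference is -1.4 kcal/mol before and -0.9 kcal/mol after the change, 0.5 kcal/mol apart. For this class the count runs over 279 pairs, which draw on 200 reactions: the median shift of a reaction energy is 14.5 kcal/mol in size, the median change of a difference 0.4 kcal/mol; eight in ten differences change by 0.7 kcal/mol or less; a lower member is named in electronic energy in 191 pairs; in free energy that member stays lower in 178, gives way in none, and the call is too close in 13; this pair was itself counted for the class. Given a further pair from this class, estimate the difference in free energy by the one in electronic energy; eight times out of ten the two lie within 0.7 kcal/mol; of the 191 ranked pairs the ranking survives in 178; one reaction energy alone shifts by 14.5 kcal/mol in the median, at least double the 0.4 kcal/mol of a difference; the accuracy of the harmonic treatment is not what these counts test. In this pair the difference changes by 0.5 kcal/mol, within the rule's 0.7 kcal/mol; in electronic energy the lower reaction energy belongs to the acetyl member; in free energy the call is too close.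

How often such an estimate holds was counted on some computed cases of the class; for further cases it may hold less often.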